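`C[C:6](N)=[O:8].C[NH:5][CH:7](C)[CH3:2]`

Six atoms make up the ring in which the bonds change at the saddle point: N5, C6, O8, H2, C2 and C7. They come from two molecules, the amide `C[C:6](N)=[O:8]` and the amine `C[NH:5][CH:7](C)[CH3:2]`.

What happens around this ring? N5-C6 forms and H2-O8 forms, so the nitrogen atom of the amine ends on the carbonyl carbon and the hydrogen atom of a methyl group ends on the carbonyl oxygen. C2-H2 breaks and C7-N5 breaks. C6-O8 drops to a single bond, and C7-C2 rises to a double bond. What remains of the amine's carbon chain leaves as `C=CC`, and the amide carbon now carries four single bonds in `CNC(C)(N)O`.

How high is the saddle point of such a step, and from where is the height counted? Before any energy the convention is needed: the level is B3LYP-D3(BJ)/def2-SVP in the gas phase and the energies are given in electronic energy, unless something else is named; a barrier is counted from the separated molecules. The structures of the saddle point and of the minima on both sides were optimised at that level, and every other level named below is a single point on those structures.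

What does the geometry's own level give? The calculation finds a barrier in electronic energy above the separated molecules at B3LYP-D3(BJ)/def2-SVP in the gas phase that comes to 53.5 kcal/mol. Across the step it finds a reaction energy of 25.2 kcal/mol in electronic energy between the separate, relaxed molecules of the two sides at B3LYP-D3(BJ)/def2-SVP in the gas phase.

What is left when the dispersion term is taken away? The climb then comes out as a barrier in electronic energy above the separated molecules at B3LYP/def2-SVP//B3LYP-D3(BJ)/def2-SVP in the gas phase that comes to 62.2 kcal/mol. Stated as a difference, at B3LYP-D3(BJ)/def2-SVP, in electronic energy, the D3(BJ) dispersion term lowers the barrier, counted from the separated molecules, by 8.7 kcal/mol.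

What does the next level say of the same saddle point? A single point yields a barrier in electronic energy above the separated molecules at M06-2X/def2-TZVP//B3LYP-D3(BJ)/def2-SVP in the gas phase that comes to 54.7 kcal/mol, beside a reaction energy of 21.2 kcal/mol in electronic energy between the separate, relaxed molecules of the two sides at M06-2X/def2-TZVP//B3LYP-D3(BJ)/def2-SVP in the gas phase. Against the geometry's own level, in electronic energy in the gas phase, the change from B3LYP-D3(BJ)/def2-SVP to M06-2X/def2-TZVP//B3LYP-D3(BJ)/def2-SVP raises the barrier, counted from the separated molecules, by 1.1 kcal/mol.

And the remaining level? Here the computed values are a barrier in electronic energy above the separated molecules at ωB97M-V/def2-TZVP//B3LYP-D3(BJ)/def2-SVP in the gas phase that comes to 55.8 kcal/mol and a reaction energy of 22.3 kcal/mol in electronic energy between the separate, relaxed molecules of the two sides at ωB97M-V/def2-TZVP//B3LYP-D3(BJ)/def2-SVP in the gas phase. As for the shift, in electronic energy in the gas phase, the change from B3LYP-D3(BJ)/def2-SVP to ωB97M-V/def2-TZVP//B3LYP-D3(BJ)/def2-SVP raises the barrier, counted from the separated molecules, by 2.2 kcal/mol.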